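Which bonds change in the step `[CH2:8]=[S+:3][O-:6].C/[CH:9]=[CH:7]\c1cccnc1>>C[C@H:9]1[O:6][S:3][CH2:8][C@H:7]1c1cccnc1`, and how high is its barrier?

At the saddle point the bonds change in a ring of five atoms: C8, S3, O6, C9 and C7. The step drawn here, read from left to right, is a 1,3-dipolar cycloaddition of a sulfine (a thiocarbonyl oxide) to an alkene. The sulfine `[CH2:8]=[S+:3][O-:6]` has a methylene end, C8, double-bonded to S3; S3 carries a positive formal charge and is bonded to O6, which carries a negative formal charge. The alkene `C/[CH:9]=[CH:7]\c1cccnc1` has its double bond between C9 and C7. C9 bears a methyl group and one hydrogen. C7 bears one hydrogen and a pyridine ring, joined through a ring carbon that is separated from the ring nitrogen by one carbon atom. The methyl group and the pyridine ring are drawn cis across the double bond. The transition state is exo, with the methyl group as the reference group. Two bonds form: C8-C7 joins the methylene end of the sulfine to the pyridine-bearing carbon, and O6-C9 joins the oxygen to the methyl-bearing carbon. C8-S3 drops to a single bond, and C7-C9 drops to a single bond. In the product `C[C@H:9]1[O:6][S:3][CH2:8][C@H:7]1c1cccnc1`, the new ring carries no formal charge on S3 or O6, and C9 and C7 are now stereocentres.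

The two barriers told here count from the separated molecules; in this class two molecules meet at the saddle point; all at B3LYP-D3(BJ)/def2-SVP, geometries and harmonic frequencies too, as ideal gases at 298.15 K and 1 atm each. Zero-point energy, thermal enthalpy and entropy all change on the way up; the first two changes, and minus the temperature times the third, make the electronic barrier a free energy of activation. This step has an electronic barrier of 9.3 kcal/mol; in free energy it stands at 23.7 kcal/mol: a correction of +14.4 kcal/mol. By itself the entropy term is +13.5 kcal/mol: two molecules that moved freely are one unit at the saddle point, and that motion is now vibration. Counted over 491 of the class's steps, the correction has a median of +14.9 kcal/mol; the middle four fifths reach from +14.0 kcal/mol to +15.8 kcal/mol; the step told here lies inside that range. A margin of 0.9 kcal/mol around the electronic barrier plus 14.9 kcal/mol took in at least four in five of these steps: keep it for a further step. Here: 24.2 kcal/mol by the sum, 23.7 kcal/mol by the calculation: 0.5 kcal/mol apart, inside the margin. The def2-SVP basis is too small for the bonds of oxidised sulfur. With the geometries unchanged, a better level, ωB97M-V/def2-TZVP, gives this step an electronic barrier of 20.3 kcal/mol.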